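The case pairs `[CH2:4]=[N+:1]([O-:9])CC(=O)OC` with `C[C:3]#[C:8]Br`. In the first partner, N1 carries a formal positive charge, is drawn with a double bond to the unsubstituted methylene carbon C4, and bears the negatively charged oxygen O9; its third substituent is a methylene group that leads on to a methyl ester. In the second partner, the triple bond joins C3, which holds a methyl group, to C8, which holds the bromine atom. With labels on the reacting atoms the whole change is `COC(=O)C[N+:1](=[CH2:4])[O-:9].C[C:3]#[C:8]Br>>COC(=O)C[N:1]1[CH2:4][C:3](C)=[C:8](Br)[O:9]1`.

The product `COC(=O)C[N:1]1[CH2:4][C:3](C)=[C:8](Br)[O:9]1` is a ring of five atoms as drawn. Two bonds form: C4-C3 is a new bond between the methylene end and the methyl-bearing carbon, and O9-C8 is a new bond between the oxygen and the bromine-bearing carbon. C4-N1 drops to a single bond, and the triple bond C3-C8 is left as the double bond of the ring. The formal charges on N1 and O9 are gone in the product, and the ester arm stays on N1 as a spectator. At the saddle point the reacting atoms form a ring of five atoms.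

The drawing leaves several matters open. Does the path run through one stage or through several? Where on it does the transition state lie, and how high? How far has each of the two new bonds come there?

Two conventions are needed for what follows: by bond order is meant the Wiberg bond order in the IAO basis, and unless something else is named, an energy here is an electronic energy at B3LYP-D3(BJ)/def2-SVP in the gas phase, and a barrier is counted from the complex of the two partners.

On the overall form of the profile, the calculation finds that the path has a single stage. The place to look at the reactant end is the pair of gaps that the new bonds must close. There, 1% into the stretch of the path in which the bonds change, the electronic energy at B3LYP-D3(BJ)/def2-SVP in the gas phase stands at 6.4 kcal/mol above the complex of the two partners; C4-C3 is 2.72 Å long (bond order 0.05), O9-C8 is 2.54 Å long (0.06).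

The next thing to locate is the top of the profile. According to the computed path, the transition state comes at 38% of the stretch of the path in which the bonds change, and judged by how far the bond changes have come, the transition state is early. As to the two new bonds at that point, C4-C3 and O9-C8 are about equally far along at the transition state.

Beyond the top, the same two distances and their bond orders remain the quantities to watch. Here, 51% into the stretch of the path in which the bonds change, the electronic energy at B3LYP-D3(BJ)/def2-SVP in the gas phase stands at 11.3 kcal/mol above the complex of the two partners; C4-C3 is 2.09 Å long (bond order 0.48), O9-C8 is 2.03 Å long (0.43). For each bond the midpoint of its change is located separately: C4-C3 is half changed at 51% of the stretch of the path in which the bonds change, and O9-C8 is half changed at 58% of that stretch.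

What remains is the height of the climb. The path's own level yields a barrier of 13.8 kcal/mol in electronic energy above the complex of the two partners at B3LYP-D3(BJ)/def2-SVP in the gas phase. A single-point energy on the same geometries returns a barrier of 16.4 kcal/mol in electronic energy above the complex of the two partners at ωB97M-V/def2-TZVP//B3LYP-D3(BJ)/def2-SVP in the gas phase.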